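In `COc1ccc2[nH]c([S@@+:8](Cc3ncc(C(=O)[O-])c(OC)c3C)[O-:1])nc2c1.[CH2:4](C=C)[Br:7]>>C=C[CH2:4][O:1][S@+:8](Cc1ncc(C(=O)[O-])c(OC)c1C)c1nc2cc(OC)ccc2[nH]1.[Br-:7]`, O1 carries a formal negative charge and sits on S8, a sulfur with a formal positive charge. S8 also bears a ring carbon flanked by two ring nitrogens, and a methylene group that links it to a pyridine ring. C4 is a methylene carbon that carries Br7 and stands next to a vinyl group. Between the two sides, O1-C4 forms and C4-Br7 breaks, and in the product bromide stands apart as an anion. As drawn, the step is an SN2 attack on an alkyl halide by an anion. How high does the saddle point between these two sides lie? How does that height depend on the kind of energy quoted, and on where the count begins? To put a height on it, counting starts at the separated molecules, with gas-phase electronic energy, unless noted. Behind the structures and energies stands the neural network potential OrbMol v2. The calculation gives the step a 21.1 kcal/mol barrier above the separate molecules, in electronic energy. The electronic figure is one kind of energy among several. In the treatment of low modes after Grimme, each vibration's entropy lies between that of a harmonic oscillator and that of a free rotor, the softer vibrations nearer the rotor, while zero-point energy and enthalpy stay harmonic. Computed with that treatment, this step shows a 35.0 kcal/mol barrier above the separate molecules, in free energy (low modes treated after Grimme, 1 atm and 298 K). The barrier from the separated molecules grows by 13.9 kcal/mol as free energy replaces electronic energy. From where, then, is the barrier counted? The count can begin at the two molecules apart, or at the pair that they form. With that pair as the reference, the step shows a 32.1 kcal/mol barrier above the complex of the two partners, in electronic energy. The electronic barrier is 11.0 kcal/mol higher from the two partners' complex than from the separate molecules. The same reference in the other kind of energy gives a 32.5 kcal/mol barrier above the partners' complex, in free energy. The path was traced from one initial conformer. The potential stands in for ωB97M-V in def2-TZVPD.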